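Which bonds have to change in `CC(=O)OC[C:7]#[N+:3][CH-:8][C:2](C)=[CH2:9]>>CC(=O)OC[C:7]1=[N:3][CH:8]=[C:2](C)[CH2:9]1`, and what can I carry from its barrier to a next step of the same class? As drawn, from left to right, this step is a 1,5-electrocyclisation of a C-vinyl nitrile ylide. One bond has to be made, C7-C9, and none has to be broken outright; the other changes are changes of bond order along the chain. Look at the reactant, an overall neutral molecule with two formal charges: N3 carries the plus and C8 the minus. N3 is triply bonded to C7 and singly bonded to C8. C7 bears the acetoxymethyl group, a methylene linked through oxygen to an acetyl ester. C8 bears one hydrogen and is joined to C2. C2 bears a methyl group and is doubly bonded to C9, a terminal methylene. C8-C2 rises to a double bond, and C2-C9 drops to a single bond. The product is new in one five-membered ring that holds C7, N3, C8, C2 and C9, with a double bond from C7 to N3, two hydrogens on C9 as a ring methylene, and formal charges gone from N3 and C8. Geometries from B3LYP-D3(BJ)/def2-SVP; on them electronic energies in the gas phase, barriers from the reactant at its lowest located minimum. 13.6 kcal/mol at B3LYP-D3(BJ)/def2-SVP, 13.8 kcal/mol at B3LYP-D3(BJ)/def2-TZVP: this step's barrier moves by +0.2 kcal/mol between the two. The 73 steps of its class computed alike show -0.7 kcal/mol in the median for that change, eight of ten between -1.1 kcal/mol and -0.4 kcal/mol: this step lies over the upper end of that span. What carries over to a next step computed alike is the barrier at B3LYP-D3(BJ)/def2-SVP plus the class's median, with an allowance of 0.4 kcal/mol, as an estimate of the barrier at B3LYP-D3(BJ)/def2-TZVP: in the class itself that held for eight of ten or more of the steps. On this step itself the barrier at B3LYP-D3(BJ)/def2-SVP lies 0.2 kcal/mol from the one at B3LYP-D3(BJ)/def2-TZVP; the median added brings it to 12.9 kcal/mol, 0.9 kcal/mol away: outside the allowance; on this step the median added makes the miss larger, not smaller. This step does not belong to the 73 steps counted.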